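One thought comes at once on seeing `C[C:3]1(C)[S:1][CH:8]=[CH:6][CH:9]=[C:5]1c1cccc(C#N)c1>>C[C:3](C)=[C:5](c1cccc(C#N)c1)/[CH:9]=[CH:6]\[CH:8]=[S:1]`: this ring opens at its sulfur. As drawn, from left to right, this step is a six-electron ring opening of a 2H-thiopyran, in which the bond from sulfur to the saturated ring carbon breaks, to an open-chain thiocarbonyl compound with a cis middle double bond.

What can be read off the drawing? The drawn ring has six atoms, one of them sulfur. Going round from sulfur, it runs S1, C3, C5, C9, C6, C8. C3 carries the two methyl groups, and C5 carries the cyanophenyl ring. S1-C3 breaks. S1-C8 rises to a double bond. C3-C5 rises to a double bond, and C9-C6 rises to a double bond. C5-C9 drops to a single bond, and C6-C8 drops to a single bond. The open chain therefore ends in a carbon-sulfur double bond at C8.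

What should the step cost, and what should its saddle point look like? The forecaster reasoned that the open side carried a weak carbon-sulfur double bond. It reasoned that the open form would therefore lie above the ring. The forecaster argued that forming this group would push the barrier up. The forecaster expected the two methyl groups on C3 to lower the barrier by weakening the breaking bond. It expected the fully substituted carbon-carbon double bond of the product to lower the barrier as well. The forecaster judged the barrier by setting these effects against each other.

The forecaster expected the breaking bond to stretch well beyond its resting length. It reasoned that sulfur was a large atom. It reasoned that the bond would have to lengthen considerably before overlap around the ring was disrupted. The forecaster concluded that an uphill step would have a late transition state. That saddle point should look more like the open chain than the ring.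

How does the path go, and how far apart do the two atoms stand at its top? The path runs in one stage. The optimised structures have an S1-C3 distance of 1.87 Å at the reactant end of the path and an S1-C3 distance of 2.65 Å at the transition state. The forecast of 2.35 Å for S1-C3 came out 0.30 Å too short.

How high is the climb? Unless something else is named, an energy here is an electronic energy at ωB97M-V/def2-TZVP on geometries from B3LYP-D3(BJ)/def2-SVP in the gas phase, and a barrier is counted from the reactant at its lowest located minimum. On the geometries optimised at B3LYP-D3(BJ)/def2-SVP, the saddle point's and those of the minima on both sides, the barrier in electronic energy above the reactant at its lowest located minimum in the gas phase comes to 22.8 kcal/mol at B3LYP-D3(BJ)/def2-SVP, 28.4 kcal/mol at M06-2X/6-311+G(d,p), 28.5 kcal/mol at ωB97X-D/6-311+G(d,p), 28.8 kcal/mol at ωB97X-D/def2-SVP and 30.8 kcal/mol at ωB97M-V/def2-TZVP. The blind forecast of 29.0 kcal/mol for the barrier in electronic energy above the reactant at its lowest located minimum at ωB97M-V/def2-TZVP//B3LYP-D3(BJ)/def2-SVP in the gas phase came out 1.8 kcal/mol too low, which counts as a hit.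

Does the surrounding medium move this barrier? Going from the gas phase to the SMD (solvation model based on density) continuum model of acetonitrile at B3LYP-D3(BJ)/def2-SVP, in electronic energy, moves the barrier, counted from the reactant at its lowest located minimum, by 0.6 kcal/mol, which counts as about the same. For the other polarity on offer, going from the gas phase to the SMD (solvation model based on density) continuum model of toluene at B3LYP-D3(BJ)/def2-SVP, in electronic energy, moves the barrier, counted from the reactant at its lowest located minimum, by 0.5 kcal/mol, which counts as about the same.

And what separates the two ends of the step? Between them stands a reaction energy of 19.4 kcal/mol in electronic energy between the separate, relaxed molecules of the two sides at ωB97M-V/def2-TZVP//B3LYP-D3(BJ)/def2-SVP in the gas phase.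

Now the look of the saddle point. By bond order is meant the Wiberg bond order in the IAO basis, by charge the IAO charge, at B3LYP-D3(BJ)/def2-SVP. Where does the charge sit on the two atoms that part? The calculation places 0.17 e on S1 at the reactant end of the path and -0.05 e on S1 at the transition state. For the carbon end it places -0.01 e on C3 at the reactant end of the path and 0.12 e on C3 at the transition state.

How far has each bond come? The saddle point shows S1-C3 with a bond order of 0.28. Around the ring it shows S1-C8 with a bond order of 1.58, C3-C5 with a bond order of 1.42 and C9-C6 with a bond order of 1.48. The two remaining ring bonds come in at C5-C9 with a bond order of 1.29 and C6-C8 with a bond order of 1.35. S1-C3 stands at 73% of its change in bond order. The blind forecast that the transition state would be late holds: this is a late transition state.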